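`CC(=O)[N-:2][N+:3](C)=[CH2:7].COB(OC)[C:4]#[CH:9]>>COB(OC)[C:4]1=[CH:9][CH2:7][N:3](C)[N:2]1C(C)=O`

`CC(=O)[N-:2][N+:3](C)=[CH2:7].Fc1ccc([C:4]#[CH:9])cc1>>CC(=O)[N:2]1[N:3](C)[CH2:7][CH:9]=[C:4]1c1ccc(F)cc1`

The two reactions drawn here belong to one class: read from left to right, each is a 1,3-dipolar cycloaddition of an azomethine imine to an alkyne.

Both reactions start from one and the same azomethine imine. An acetyl group sits on N2, which carries the formal negative charge. N2 is bonded to N3, which carries the formal positive charge and a methyl group, and N3 is double-bonded to the methylene end, C7. The other partner in each reaction is a terminal alkyne: C9 carries the hydrogen, and C4 carries the group that differs.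

Two bonds form in each reaction, C7-C9 and N2-C4. No bond breaks outright. C7-N3 drops to a single bond, and C9-C4, drawn triple in the alkyne, is drawn double in the product. The acetyl group stays on N2 and the methyl group stays on N3.

The one change between the reactions is the group on C4. In the dimethoxyboryl member, C4 is bonded to a boron atom that carries two methoxy groups. In the 4-fluorophenyl member, C4 is bonded to a benzene ring with a fluorine on the ring carbon opposite that attachment. Either way, the group sits directly on an atom that takes on a new bond, and it stays there.

Each product is a five-membered ring with two adjacent nitrogens and one carbon-carbon double bond. Going round the ring, the atoms run N2, N3, C7, C9, C4.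

Two barriers that lie 1.0 kcal/mol or less apart count as too close to call; both members' barriers are counted from the separated molecules; the geometries come from B3LYP-D3(BJ)/def2-SVP for both kinds of energy, the harmonic frequencies from the same level; every barrier below is computed at B3LYP-D3(BJ)/def2-SVP in the gas phase; a free energy here means 298.15 K and an ideal gas at 1 atm for every molecule; at the saddle point the two molecules move as one: of two molecules' translation and rotation only one molecule's is left, and the free energy counts that loss where the electronic energy does not.

The dimethoxyboryl member comes to a barrier of 2.1 kcal/mol in electronic energy, the 4-fluorophenyl member to one of 5.9 kcal/mol: the two lie 3.8 kcal/mol apart, and the dimethoxyboryl member has the lower barrier.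

The barriers in free energy are 16.4 kcal/mol for the dimethoxyboryl member and 19.0 kcal/mol for the 4-fluorophenyl member; the dimethoxyboryl member's is the lower by 2.6 kcal/mol.

The barriers move by +14.3 kcal/mol for the dimethoxyboryl member and by +13.1 kcal/mol for the 4-fluorophenyl member between electronic energy and free energy: the gap (the 4-fluorophenyl member's barrier less the dimethoxyboryl member's) goes from +3.8 kcal/mol to +2.6 kcal/mol and so moves by 1.2 kcal/mol.

Among 150 counted pairs that 171 reactions of the class form, a gap moves by 0.6 kcal/mol in the median where a barrier moves by 13.8 kcal/mol (sizes alone), and by 1.0 kcal/mol or less in eight pairs of ten; taken over the 104 pairs whose gap is called in electronic energy: the same order in free energy in 91, the other order in none, too close to call in 13; the class's count takes in this pair too.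

With a further pair of the class in view, carry the gap over from electronic energy to free energy unchanged and allow 1.0 kcal/mol, which covers eight cases of ten; a single barrier is another matter: its median move, 13.8 kcal/mol, is at least twice the gap's, 0.6 kcal/mol; these numbers leave aside how near the harmonic treatment comes to the truth.

With 1.2 kcal/mol, the move of this pair's gap lies beyond the allowance of 1.0 kcal/mol; and the order stands: the lower barrier is the dimethoxyboryl member's in electronic energy and in free energy.

How often such an estimate holds was counted on some computed cases of the class; for further cases it may hold less often.

Outside that comparison, on the same geometries, the more reliable ωB97M-V/def2-TZVP gives electronic barriers of 9.5 kcal/mol for the dimethoxyboryl member and 12.4 kcal/mol for the 4-fluorophenyl member.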